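Read as drawn, `Brc1ccc([C:5]#[N+:2][CH2-:4])cc1.C1CC[C:1](=[O:6])C1>>Brc1ccc([C:5]2=[N:2][CH2:4][O:6][C:1]23CCCC3)cc1` turns two molecules into one. In one partner, C5 carries a benzene ring with bromine at the opposite position and is triple-bonded to N2; N2 bears a formal positive charge and is joined to C4, a methylene end with a formal negative charge. In the other partner, C1 is a carbonyl carbon, double-bonded to O6 and flanked by two methylene groups of its ring. That ring has five carbon atoms. The step drawn here, read from left to right, is a 1,3-dipolar cycloaddition of a nitrile ylide to a carbonyl group. Two bonds form, C5-C1 and C4-O6, while C1-O6 drops to a single bond and C5-N2 to a double bond. The product holds two five-membered rings that share one carbon atom.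

How high does the saddle point of this step stand, and does that height keep its value when the same structures are taken to another level of theory? Where does the path end?

The barrier of a saddle point is a definite number only once its energy, zero, level and medium are named. One convention serves here: unless the sentence names something else, read every energy as electronic energy at ωB97M-V/def2-TZVP on geometries from B3LYP-D3(BJ)/def2-SVP in the gas phase and every barrier as measured from the separated molecules. For this saddle point the calculation finds a barrier of 6.6 kcal/mol in electronic energy above the separated molecules at ωB97M-V/def2-TZVP//B3LYP-D3(BJ)/def2-SVP in the gas phase.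

That value is one entry among several, all belonging to the same saddle point. Level after level on the same structures (the saddle point and the minima on both sides, from B3LYP-D3(BJ)/def2-SVP), the barrier in electronic energy above the separated molecules in the gas phase reads 4.7 kcal/mol at B3LYP-D3(BJ)/def2-SVP, 5.2 kcal/mol at M06-2X/6-31G(d), 3.8 kcal/mol at PBE0-D3(BJ)/def2-SVP, 5.5 kcal/mol at PBE0-D3(BJ)/def2-TZVP and 6.6 kcal/mol at ωB97M-V/def2-TZVP. Three of these entries can be held directly against the one from the level that supplied the geometries. The second entry in the row comes up for comparison there: set against B3LYP-D3(BJ)/def2-SVP, M06-2X/6-31G(d)//B3LYP-D3(BJ)/def2-SVP moves the barrier, counted from the separated molecules, by 0.5 kcal/mol: the two values count as about the same; both barriers are in electronic energy in the gas phase. The third entry is next: set against B3LYP-D3(BJ)/def2-SVP, PBE0-D3(BJ)/def2-SVP//B3LYP-D3(BJ)/def2-SVP moves the barrier, counted from the separated molecules, by 0.9 kcal/mol: the two values count as about the same; both barriers are in electronic energy in the gas phase. The fourth entry completes the comparison: set against B3LYP-D3(BJ)/def2-SVP, PBE0-D3(BJ)/def2-TZVP//B3LYP-D3(BJ)/def2-SVP moves the barrier, counted from the separated molecules, by 0.8 kcal/mol: the two values count as about the same; both barriers are in electronic energy in the gas phase.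

What remains is where the step leads, the ring product `Brc1ccc(C2=NCOC23CCCC3)cc1`. The path shows a reaction energy of -41.7 kcal/mol in electronic energy between the minima at the two ends of the path at B3LYP-D3(BJ)/def2-SVP in the gas phase. The step has a reaction energy of -49.7 kcal/mol in electronic energy between the minima at the two ends of the path at ωB97M-V/def2-TZVP//B3LYP-D3(BJ)/def2-SVP in the gas phase.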